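Two methoxy groups, a furan ring and a ketone oxygen sit on the four-membered carbon ring of the left-hand molecule in `CO[C:8]1=[C:2](OC)[C@H:5](c2ccco2)[C:6]1=O>>CO[C:8](/[C:2](OC)=[CH:5]/c1ccco1)=[C:6]=O`. As drawn, from left to right, this step is an electrocyclic ring opening of a cyclobutenone to a vinylketene.

In the reactant, C8 and C2 are the two alkene carbons of the ring, and each carries one methoxy group through its oxygen. C2 is also bonded to C5, a saturated carbon that bears one hydrogen and the furan ring, attached through the furan carbon next to the furan oxygen. C5 is a stereocentre as drawn. C6 is the ketone carbon, bonded to the carbonyl oxygen, to C5 and to C8. The carbonyl group therefore stands between two differently substituted carbons: C8 with its methoxy group on one side, and C5 with its furan ring on the other.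

One ring bond breaks: C6-C5. The other three ring bonds stay in place and change in order: C6-C8 rises to a double bond, C2-C5 rises to a double bond, and C8-C2 drops to a single bond.

The product is an open chain. C6 now bears two double bonds, one to its oxygen and one to C8, and this is the ketene unit, with the methoxy group of C8 on its inner carbon. C2 and C5 are now the carbons of the new alkene: C2 bears its methoxy group, and C5 bears its hydrogen and the furan ring. The stereocentre at C5 is gone, and as drawn the furan ring stands trans to C8 across C2-C5.

Gas phase, electronic energies, barriers from the minimum at the reactant end of the path; the geometries come from B3LYP-D3(BJ)/def2-SVP. At B3LYP-D3(BJ)/def2-SVP this step's barrier is 20.3 kcal/mol, at ωB97M-V/def2-TZVP 26.4 kcal/mol: a move by +6.1 kcal/mol. Eight of ten of the 91 steps of its class computed alike show a move between +2.9 kcal/mol and +5.2 kcal/mol, with a median of +4.1 kcal/mol: this step lies over the upper end of that span. Add the class's median to a barrier at B3LYP-D3(BJ)/def2-SVP: in eight of ten or more of these steps the sum lay within 1.2 kcal/mol of the barrier at ωB97M-V/def2-TZVP; on a next step of the class allow for as much. Tried on this step: 24.4 kcal/mol expected, 26.4 kcal/mol found at ωB97M-V/def2-TZVP: off by 2.0 kcal/mol, outside the allowance.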